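The bonds to be made and broken can be read from the labels of the reaction `Fc1ccccc1[C:9]#[N+:4][S-:7].CC(=O)O[CH:5]=[CH2:3]>>CC(=O)O[C@H:5]1[C:9](c2ccccc2F)=[N:4][S:7][CH2:3]1`. Two bonds form: C9-C5 and S7-C3. C5-C3 drops to a single bond, and C9-N4, a triple bond in the reactant as drawn, is a double bond in the product. The left-hand partner is a nitrile sulfide, a chain of three atoms, C9, N4 and S7, with the ortho-fluorophenyl group on C9, a formal positive charge on N4 and a formal negative charge on S7. The other partner is vinyl acetate: C5 and C3 are the two carbons of its alkene, C5 carrying the oxygen of the acetate group and C3 being the methylene end. The chain has two ends, C9 and S7, and the alkene has two ends, C5 and C3. The labels give the pairing: C9 meets C5, the carbon with the oxygen, and S7 meets the methylene end C3. Counted round the product, the ring holds five atoms: C5, C9, N4, S7 and C3. N4 stays between C9 and S7, and the product carries no formal charges as drawn. C5 is now a ring carbon with one hydrogen and the acetate group, and it is a stereocentre in the product as drawn. None of the bonds inside the acetate group changes, and neither do those of the fluorophenyl ring. This step passes through one saddle point on the way from the complex of the two partners to the product. The question left is how high that saddle point lies.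

Each number in a solvent rests on single points at the gas-phase geometries, in electronic energy at B3LYP-D3(BJ)/def2-SVP, and is set against the gas phase; the barrier is counted from the complex of the two partners; up to 0.5 kcal/mol counts as about the same. For this step the calculation gives a barrier of 16.0 kcal/mol in the gas phase. In the conductor-like model acetonitrile raises the barrier by 0.8 kcal/mol and toluene raises it by 0.4 kcal/mol: the second counts as about the same as in the gas phase. In SMD acetonitrile raises the barrier by 0.7 kcal/mol and toluene raises it by 0.6 kcal/mol. The conductor-like model and SMD lie within 0.5 kcal/mol of each other in the barrier, for each solvent. The charges are IAO charges. The labelled atoms are C9, the carbon bearing the fluorophenyl ring, N4 and S7 of the three-atom chain, C5, the alkene carbon bearing the acetate oxygen, and C3, the methylene end; at them C9-C5 and S7-C3 form, C9-N4 passes from triple to double as drawn, and C5-C3 drops to a single bond. Signs aside, the labelled atoms bear about as much charge at the transition state as at the reactant end of the path. Take 100 steps computed alike whose labelled atoms bear about as much charge, signs aside, at the transition state: acetonitrile in the conductor-like model lowers the barrier in 46 of them, leaves it about the same in 36 and raises it in 18; this step is among the 18 with the higher barrier; in SMD acetonitrile raises this step's barrier.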